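`O=[N+]([O-])c1ccc([C:1]#[N+:3][CH2-:7])cc1.N#C[C:6]#[C:4]C#N`

Let us start with what has to be made and what has to be broken. Two new bonds have to form, C1-C6 and C7-C4, and as drawn no bond breaks outright. C6-C4 is a triple bond in one reacting molecule and a double bond in the product, and C1-N3, in the other molecule, also goes from triple to double.

Now the structures on the board. One molecule is `O=[N+]([O-])c1ccc([C:1]#[N+:3][CH2-:7])cc1`. It is a short chain of three atoms: C1 is joined to N3, and N3 is joined to C7. C1 carries a benzene ring with a nitro group opposite the point of attachment. N3 bears a formal positive charge, and C7 is a methylene end with a formal negative charge. The other molecule is `N#C[C:6]#[C:4]C#N`, a chain with a cyano group on C6 and another on C4. We then write down the product, `N#C[C:6]1=[C:4](C#N)[CH2:7][N:3]=[C:1]1c1ccc([N+](=O)[O-])cc1`. It holds a five-membered ring. C1 and C7 are the two ends of the chain, and C6 and C4 are the two carbons of the triple bond, so each end of the chain is tied to one of those carbons. The benzene ring stays on C1, each cyano group stays on its carbon, and C7 keeps its two hydrogens.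

That leaves us three things to ask. Where on the path does the transition state lie? How high is the barrier? And do the two new bonds change together, or one after the other?

We need two conventions on the board to talk about this. Throughout, the level is B3LYP-D3(BJ)/def2-SVP in the gas phase and the energies are given in electronic energy, unless something else is named; a barrier is counted from the complex of the two partners. The charges are IAO charges and the bond orders are of Wiberg's kind, in the IAO basis.

We begin our walk along the path at the saddle point. The transition state comes at 22% of the stretch of the path in which the bonds change, and judged by how far the bond changes have come, the transition state is early. We stop there and look at the two gaps between the chain ends and the carbons of the triple bond: at 22% of the stretch of the path in which the bonds change the electronic energy at B3LYP-D3(BJ)/def2-SVP in the gas phase is 2.3 kcal/mol above the complex of the two partners, with C1-C6 at 2.48 Å (bond order 0.18), C7-C4 at 2.54 Å (0.17).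

Now the height of this saddle point. The climb comes out as a barrier in electronic energy above the complex of the two partners at B3LYP-D3(BJ)/def2-SVP in the gas phase that comes to 2.3 kcal/mol. Right beside it we write a barrier in electronic energy above the complex of the two partners at ωB97M-V/def2-TZVP//B3LYP-D3(BJ)/def2-SVP in the gas phase that comes to 2.4 kcal/mol.

Which of the two new bonds has come further at the saddle point? C1-C6 and C7-C4 are about equally far along at the transition state.

And over the whole stretch, how does the change run? Along the path the bonds change in one stage. We mark the midpoint of each new bond on the board: C1-C6 reaches half of its change at 58% of the stretch of the path in which the bonds change, and C7-C4 reaches half of its change at 51% of that stretch.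

We walk on to the product end of the stretch and look at the same two bonds in the finished ring: at 99% of the stretch of the path in which the bonds change the electronic energy at B3LYP-D3(BJ)/def2-SVP in the gas phase is 61.2 kcal/mol below the complex of the two partners, with C1-C6 at 1.65 Å (bond order 0.96), C7-C4 at 1.52 Å (0.97).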